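The forecaster saw the structures and the list of bonds that change. It saw the level and the medium too. It saw no number of the calculation. I start where it started, with the reaction as drawn: `C=[C:9](C[C:2](O)=[O:7])/[N:6]=[N:8]\[H]>>C=[C:9]1C[C:2]1(O)[OH:7].[N:8]#[N:6]`.

I read the left side. C9 carries the chain of N6, N8 and H8. C9 is also double-bonded to a methylene end. A methylene carbon links C9 to C2. C2 is the acid carbon, and O7 is its carbonyl oxygen.

Now I commit to the bonds. Two form: C2-C9 and O7-H8. Two break: C9-N6 and N8-H8. C2-O7 drops to a single bond. N6 and N8 leave as dinitrogen, `N#N`. The rest becomes `C=[C:9]1C[C:2]1(O)[OH:7]`, with a ring of three carbons: C9, C2 and the methylene carbon between them. At the transition state the reacting atoms form a ring of six atoms.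

Next comes the forecaster's reasoning. The forecaster reasoned that losing dinitrogen should supply a large driving force. It thought that this gain should bring the barrier beneath the cost of breaking a carbon-nitrogen bond. It argued that the new three-membered ring and the two hydroxyl groups on C2 would offset part of the gain. The forecaster concluded on one figure for the barrier from that balance.

The geometry came next for it. The forecaster pictured C9-N6 well stretched at the transition state. It expected C2-C9 to be still long, since C9 should turn nucleophilic only as the nitrogen departs. Overall it expected a central transition state.

I turn to the calculation. What follows is electronic energy at ωB97M-V/def2-TZVP on geometries from B3LYP-D3(BJ)/def2-SVP in the gas phase wherever nothing else is named, with each barrier counted from the minimum at the reactant end of the path. How high is this step? With the saddle point and the minima on both sides kept as optimised at B3LYP-D3(BJ)/def2-SVP, the barrier in electronic energy above the minimum at the reactant end of the path in the gas phase comes to 47.9 kcal/mol at B3LYP-D3(BJ)/def2-SVP, 51.0 kcal/mol at M06-2X/def2-TZVP and 53.1 kcal/mol at ωB97M-V/def2-TZVP. The blind forecast of 31.0 kcal/mol for the barrier in electronic energy above the minimum at the reactant end of the path at ωB97M-V/def2-TZVP//B3LYP-D3(BJ)/def2-SVP in the gas phase was 22.1 kcal/mol too low. For the whole step I get a reaction energy in electronic energy between the minima at the two ends of the path at ωB97M-V/def2-TZVP//B3LYP-D3(BJ)/def2-SVP in the gas phase that comes to -6.3 kcal/mol.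

On to the geometry. I take the breaking carbon-nitrogen bond. The path opens with C9-N6 at 1.43 Å at the reactant end of the path. The transition state has C9-N6 at 2.15 Å at the transition state. The forecast of 1.95 Å for C9-N6 was 0.20 Å too short.

Now the new ring bond. The path closes with C2-C9 at 1.48 Å at the product end of the path. The transition state has C2-C9 at 2.09 Å at the transition state. The forecast of 2.20 Å for C2-C9 was 0.11 Å too long, which counts as a hit.

Then the moving proton. The path opens with N8-H8 at 1.05 Å at the reactant end of the path. The transition state has N8-H8 at 1.30 Å at the transition state and O7-H8 at 1.16 Å. The path closes with O7-H8 at 0.97 Å at the product end of the path.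

I want bond orders and charges as well. Charges are IAO charges and bond orders are Wiberg bond orders in the IAO basis, at B3LYP-D3(BJ)/def2-SVP. Take the atom that receives the proton: O7 has -0.45 e on O7 at the reactant end of the path, then -0.46 e on O7 at the transition state. The proton itself has 0.20 e on H8 at the reactant end of the path, then 0.29 e on H8 at the transition state.

I compare the four bonds in pairs. The bond order of C2-C9 at the transition state, 0.30, is smaller than that of O7-H8, 0.45. The bond order of C9-N6 at the transition state, 0.40, and that of N8-H8, 0.42, are about the same. The two remaining bonds also count: I note a bond order of 2.48 for N6-N8 at the transition state and a bond order of 1.35 for C2-O7.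

How far has each bond come? C2-C9 has made 31% of its change in bond order, and O7-H8 has made 53% of its change in bond order. C9-N6 has made 63% of its change in bond order, and N8-H8 has made 54% of its change in bond order. C9-N6 is further along than C2-C9 at the transition state. At the transition state, N8-H8 and O7-H8 are about equally far along. On average the four forming and breaking bonds stand at 50% of their change in bond order at the transition state. The blind forecast that the transition state would be central holds: the transition state is central.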